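What has to be made and broken in `CC/[CH:9]=[N+:8](/C)[O-:4].CC(=O)[C:3]#[CH:6]>>CC[C@H:9]1[N:8](C)[O:4][C:3](C(C)=O)=[CH:6]1`?

Two bonds have to be made, C9-C6 and O4-C3, while C9-N8 drops to a single bond and the triple bond C6-C3 becomes a double bond. The step drawn here, read from left to right, is a 1,3-dipolar cycloaddition of a nitrone to an alkyne.

No pair of atoms bonded on the left is parted completely on the right. The left side holds two molecules. In the nitrone, N8 has a positive formal charge and O4, joined to it, a negative one; N8 also bears a methyl group and is double-bonded to C9, and C9 bears an ethyl group and one hydrogen. The alkyne has a hydrogen on its terminal carbon C6 and an acetyl group on C3. The right side holds one neutral molecule, and it contains a five-membered ring. That ring runs O4, N8, C9, C6, C3 and back to O4. The hydrogen sits on C6, and the acetyl group on C3, the ring carbon bonded to O4. Neither formal charge appears on the product side. C9, bonded to N8 and C6 and bearing the ethyl group and a hydrogen, is a stereocentre drawn with one configuration.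

Both levels are run on one set of geometries, from B3LYP-D3(BJ)/def2-SVP; all energies are electronic energies in the gas phase; by reaction energy is meant the difference between the separate, relaxed molecules of the two sides. At B3LYP-D3(BJ)/def2-SVP this step's reaction energy is -53.3 kcal/mol; at B3LYP-D3(BJ)/def2-TZVP it is -45.1 kcal/mol; the shift is +8.2 kcal/mol. Within the class, over 416 counted steps, the median shift is +7.6 kcal/mol, with eight of ten between +6.4 kcal/mol and +8.9 kcal/mol; this step, one of those counted, lies inside that span. As to a further step of the class, its reaction energy at B3LYP-D3(BJ)/def2-SVP plus 7.6 kcal/mol stands for the one at B3LYP-D3(BJ)/def2-TZVP, with a margin of 1.3 kcal/mol, as far as that span reaches from the median; that margin is on the change of level alone. On this step: -53.3 kcal/mol plus 7.6 kcal/mol gives -45.7 kcal/mol; at B3LYP-D3(BJ)/def2-TZVP the calculation gives -45.1 kcal/mol; the difference, 0.6 kcal/mol, is inside the margin.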